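What can I read off this step from its structures alone, atom by atom?

Start with the groups that sit on the reacting heavy atoms, all of them labelled in this drawing: `CC(C)(c1cccc(F)c1)[C:1]#[CH:8].C[S:4][OH:5]>>CC(C)(c1cccc(F)c1)[C:1](=[CH2:8])[S@@:4](C)=[O:5]`. As drawn, from left to right, this step is a syn addition of a sulfenic acid to an alkyne over five centres, giving the vinyl sulfoxide.

On the left stands a terminal alkyne, `[CH:8]#[C:1]C(C)(C)c1cccc(F)c1`. Its end carbon, C8, carries one hydrogen. Its inner carbon, C1, is joined to a carbon with four carbon neighbours: C1, two methyl groups and a benzene ring. That ring has a fluorine meta to the point of attachment. The partner is the sulfenic acid `C[S:4][OH:5]`, in which S4 carries a methyl group and O5, and O5 carries H5.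

On the right stands one molecule, the vinyl sulfoxide `[CH2:8]=[C:1]([S@@:4](C)=[O:5])C(C)(C)c1cccc(F)c1`. Here C8 is a methylene end with two hydrogens, one of them the former H5. C1 carries S4 and the carbon with the two methyl groups and the ring, and it has no hydrogen on either side of the arrow.

Two bonds are new on the product side: C8-H5 forms at the end carbon, and C1-S4 forms at the inner carbon. One bond is gone: O5-H5 breaks, and H5 passes from O5 to C8. C8-C1 is drawn triple on the left and double on the right. The sulfur-oxygen bond is drawn single on the left and double on the right. Sulfur in the product has three neighbours, C1, O5 and the methyl carbon, and the drawing marks its configuration.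

One set of geometries, optimised at B3LYP-D3(BJ)/def2-SVP, serves both levels; all energies are electronic energies in the gas phase; reaction energies are differences between the separate, relaxed molecules of the two sides. The reaction energy of this step is -16.6 kcal/mol at B3LYP/def2-SVP, -27.6 kcal/mol at B3LYP-D3(BJ)/def2-SVP: a shift of -11.0 kcal/mol. Over 289 counted steps of this class, the same change of level shifts the reaction energy by -7.2 kcal/mol in the median, by -9.7 kcal/mol to -5.6 kcal/mol in eight of ten; among those counted, this step lies under that span. For a further step in this class, the estimate of the reaction energy at B3LYP-D3(BJ)/def2-SVP is the value at B3LYP/def2-SVP less 7.2 kcal/mol, usually to within 2.5 kcal/mol, as far as that span reaches from the median; that margin is on the change of level alone. For this step the rule yields -16.6 kcal/mol less 7.2 kcal/mol, that is -23.8 kcal/mol, against -27.6 kcal/mol at B3LYP-D3(BJ)/def2-SVP; the difference, 3.8 kcal/mol, is outside the margin.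

How often such an estimate holds was counted on some computed cases of the class; for further cases it may hold less often.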